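Where do the frontier orbitals of the two molecules in `[CH:4]#[N+:5][S-:8].Cc1cccc(/[CH:9]=[N:7]/C)c1>>Cc1cccc([C@@H:9]2[S:8][N:5]=[CH:4][N:7]2C)c1` lie? Partner A is `[CH:4]#[N+:5][S-:8]`, which bears C4, N5 and S8, and partner B is `C/[N:7]=[CH:9]/c1cccc(C)c1`, which bears N7 and C9. The calculation places the HOMO of partner A at -6.3 eV at B3LYP-D3(BJ)/def2-SVP and the LUMO of partner A at -0.7 eV at B3LYP-D3(BJ)/def2-SVP. Partner B has the HOMO of partner B at -6.5 eV at B3LYP-D3(BJ)/def2-SVP and the LUMO of partner B at -1.3 eV at B3LYP-D3(BJ)/def2-SVP. Setting each occupied frontier orbital against the empty one of the other partner, the gap from the HOMO of partner B to the LUMO of partner A at B3LYP-D3(BJ)/def2-SVP, 5.9 eV, is larger than the gap from the HOMO of partner A to the LUMO of partner B at B3LYP-D3(BJ)/def2-SVP, 5.0 eV.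

As drawn, from left to right, this step is a 1,3-dipolar cycloaddition of a nitrile sulfide to an imine

What must happen in the drawing? Two bonds form, C4-N7 and S8-C9. N7-C9 drops to a single bond, and C4-N5 drops from a triple to a double bond. N7 carries a methyl group, and C9 carries the methyl-substituted benzene ring and one hydrogen. The product holds a five-membered ring.

Open questions remain. How long are the two new bonds at the saddle point, and how far has each come? Does charge pass between the partners on the way there? Does the path pause at an intermediate?

By bond order is meant the Wiberg bond order in the IAO basis, by charge the IAO charge, at B3LYP-D3(BJ)/def2-SVP. The optimised structure has 2.08 Å for C4-N7 and 3.02 Å for S8-C9 at the transition state. For comparison, the path ends with C4-N7 at 1.38 Å at the product end of the path and S8-C9 at 1.88 Å. In bond order, the new contacts show C4-N7 with a bond order of 0.30 at the transition state and S8-C9 with a bond order of 0.14. The old multiple bonds show C4-N5 with a bond order of 2.26 and N7-C9 with a bond order of 1.69. Along the path S8-C9 lags behind C4-N7, with a synchronicity of 0.70 at the transition state. The two forming bonds have made 19% of their change in bond order on average at the transition state, and this is an early transition state. As for charge, partner B has given up 0.08 e of charge at the transition state, and partner A has taken up 0.08 e of charge at the transition state. The path has a single stage.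

How high is the climb to that point? Barriers are counted from the separated molecules; unless something else is named they are given in electronic energy, in the gas phase, at ωB97M-V/def2-TZVP//B3LYP-D3(BJ)/def2-SVP. The calculation arrives at a 3.4 kcal/mol barrier in electronic energy above the separated molecules at ωB97M-V/def2-TZVP//B3LYP-D3(BJ)/def2-SVP in the gas phase. And where does the step end? The two sides stand apart by a reaction energy of -48.2 kcal/mol in electronic energy between the separate, relaxed molecules of the two sides at ωB97M-V/def2-TZVP//B3LYP-D3(BJ)/def2-SVP in the gas phase.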